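Could you walk me through this step and tell me how high its barrier is?

Gladly, and we begin with the drawing: `C[C@H:6]1[C:9](c2ccccc2F)=[CH:8][CH2:5][S:3]1(=O)=O>>C/[CH:6]=[C:9](\c1ccccc1F)[CH:8]=[CH2:5].O=[S:3]=O`. On the left, S3 bears two oxygen atoms and sits in a ring between C6 and C5. C6 carries a methyl group and a hydrogen, and C5 is a methylene carbon. Next to C6 stands C9, which carries a fluorophenyl ring. C9 is double-bonded to C8, and C8 is joined to C5. On the right, the ring is gone, and a diene and sulfur dioxide stand apart. Two bonds break, C6-S3 and C5-S3. C9-C8 drops to a single bond, while C6-C9 and C8-C5 each rise to a double bond.

The step drawn here, read from left to right, is a cheletropic loss of sulfur dioxide from a 3-sulfolene to a diene.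

From these structures one would expect both bonds at S3 to break in a single smooth stage with no intermediate. The forecaster reasoned that C6-S3 should be the weaker of the two, since C6 carries the methyl group and stands next to C9 with its aryl ring. It expected C6-S3 to change before C5-S3. The forecaster thought that stretching two strong carbon-sulfur bonds would cost energy, and it reasoned that the forming diene would repay only part of that cost. The forecaster argued that the methyl and aryl groups would lower the barrier somewhat. The forecaster assumed that the products would lie above the sulfolene, so the transition state should sit roughly midway.

Now let us follow the path from the reactant end. Barriers are counted from the minimum at the reactant end of the path; unless something else is named they are given in electronic energy, in the gas phase, at B3LYP-D3(BJ)/def2-SVP. Bond orders are Wiberg bond orders in the IAO basis and charges are IAO charges.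

Start at S3, with C6-S3 and C5-S3: 2% into the stretch of the path in which the bonds change, the electronic energy at B3LYP-D3(BJ)/def2-SVP in the gas phase stands at 7.0 kcal/mol above the minimum at the reactant end of the path; C6-S3 is 1.88 Å long (bond order 0.69), C5-S3 is 1.87 Å long (0.71).

Where does the transition state lie? The transition state comes at 49% of the stretch of the path in which the bonds change. The blind forecast that the transition state would be central holds: judged by how far the bond changes have come, the transition state is central.

The calculation gives a barrier of 19.3 kcal/mol in electronic energy above the minimum at the reactant end of the path at B3LYP-D3(BJ)/def2-SVP in the gas phase. Beside it stands a barrier of 32.7 kcal/mol in electronic energy above the minimum at the reactant end of the path at ωB97M-V/def2-TZVP//B3LYP-D3(BJ)/def2-SVP in the gas phase. For the height, the blind forecast of 32.0 kcal/mol for the barrier in electronic energy above the minimum at the reactant end of the path at B3LYP-D3(BJ)/def2-SVP in the gas phase came out 12.7 kcal/mol too high.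

Do the two carbon-sulfur bonds change together or one after the other? C6-S3 is half changed at 50% of the stretch of the path in which the bonds change, and C5-S3 is half changed at 43% of that stretch. The blind forecast that C6-S3 would change before C5-S3 along the path is one that the numbers lean against: they put C5-S3 ahead, though not by enough on every measure for a firm call. On the form of the path, the forecast that the path would run in one stage holds: along the path the bonds change in one stage.

Now go on to C6-S3 and C5-S3 once more: 75% into the stretch of the path in which the bonds change, the electronic energy at B3LYP-D3(BJ)/def2-SVP in the gas phase stands at 13.9 kcal/mol above the minimum at the reactant end of the path; C6-S3 is 2.49 Å long (bond order 0.17), C5-S3 is 2.71 Å long (0.10). At 75% of that stretch the path is not yet at its end: the energy there lies 11.5 kcal/mol above the minimum at the product end of the path. The step has a reaction energy in electronic energy between the minima at the two ends of the path at B3LYP-D3(BJ)/def2-SVP in the gas phase that comes to 2.4 kcal/mol. With the geometries unchanged, a better level, ωB97M-V/def2-TZVP, gives this step a reaction energy of +15.5 kcal/mol.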